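`CC(C)(C)[C:4]1=[CH:8][CH:6]=[CH:7][C@H:1]1[SiH3:3]`

Si3-C4 has to be made and Si3-C1 has to be broken in the reaction `CC(C)(C)[C:4]1=[CH:8][CH:6]=[CH:7][C@H:1]1[SiH3:3]>>CC(C)(C)[C@:4]1([SiH3:3])[CH:8]=[CH:6][CH:7]=[CH:1]1`. The step drawn here, read from left to right, is a [1,5]-sigmatropic shift of a silyl group around a cyclopentadiene ring. The reactant holds a five-membered ring. Its atoms run C1, C4, C8, C6, C7 and back to C1. C1 is the saturated ring carbon of the reactant: it carries the silyl group, with Si3 as its central atom, and one hydrogen. C4, its direct neighbour in the ring, carries the tert-butyl group and is drawn with a double bond to C8, while the other double bond of the ring lies between C6 and C7. In the product, C4 is the saturated ring carbon and carries both the tert-butyl group and the silyl group, and C1 keeps its hydrogen. Si3 therefore passes between two directly bonded ring atoms. The double bonds of the ring shift with it: C1-C7 rises to a double bond, C8-C6 rises to a double bond, C4-C8 drops to a single bond and C6-C7 drops to a single bond.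

Three matters are open, and each is taken up along the path from the reactant end: where Si3 stands between its two carbons, how high the barrier is, and where the transition state lies. For the energies, unless something else is named, barriers are counted from the minimum at the reactant end of the path and given in electronic energy, in the gas phase, at B3LYP-D3(BJ)/def2-SVP. For the bonds, the charges are IAO charges and the bond orders are of Wiberg's kind, in the IAO basis.

Si3 is the atom to look at. Where does it stand between C4 and C1 around the middle of the path? The point at 50% of the stretch of the path in which the bonds change has an electronic energy at B3LYP-D3(BJ)/def2-SVP in the gas phase of 13.8 kcal/mol above the minimum at the reactant end of the path, with 2.25 Å for Si3-C4 (bond order 0.31), 2.08 Å for Si3-C1 (0.56).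

How high does the path go? The calculation finds a barrier that comes to 14.2 kcal/mol in electronic energy above the minimum at the reactant end of the path at B3LYP-D3(BJ)/def2-SVP in the gas phase, set beside a barrier that comes to 12.5 kcal/mol in electronic energy above the minimum at the reactant end of the path at ωB97M-V/def2-TZVP//B3LYP-D3(BJ)/def2-SVP in the gas phase.

Where does the transition state lie? The transition state is reached at 56% of the stretch of the path in which the bonds change.

How far have Si3-C4 and Si3-C1 changed at that transition state? At the transition state the two forming and breaking bonds stand, on average, at 49% of their change in bond order; under 40% counts as early and over 60% as late, so it is central; the per cent of the stretch measures something else, the place on the way. Along the path the bonds change in one stage.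

Beyond the transition state, Si3 is again the atom to look at, and the point at 74% of the stretch of the path in which the bonds change has an electronic energy at B3LYP-D3(BJ)/def2-SVP in the gas phase of 10.7 kcal/mol above the minimum at the reactant end of the path, with 2.04 Å for Si3-C4 (bond order 0.65), 2.32 Å for Si3-C1 (0.21).

From the point at 74% of that stretch the energy has 7.7 kcal/mol yet to fall to the minimum at the product end of the path. The calculation gives a reaction energy that comes to 3.0 kcal/mol in electronic energy between the minima at the two ends of the path at B3LYP-D3(BJ)/def2-SVP in the gas phase.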